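Notes to self: one saddle point, four levels. Structures first: `c1ccc([C:7]#[N+:9][S-:6])cc1.Clc1cccc([C:2]#[CH:1])c1>>Clc1cccc(-[c:2]2[c:7](-c3ccccc3)[n:9][s:6][cH:1]2)c1`. On the left, C7 carries a phenyl group and is triple-bonded to N9, which has the formal plus charge; S6 is the end atom of that chain, bonded to N9, and has the formal minus charge. In the alkyne, C2 carries a chlorophenyl group, with the chlorine meta to the triple bond, and C1 is the terminal carbon with its hydrogen. The drawing has C7-C2 and S6-C1 as the two bonds that form. That pairing puts the phenyl-bearing carbon next to the carbon with the chlorophenyl group, and sulfur on the carbon with the hydrogen. The product has a five-membered ring of C2, C7, N9, S6 and C1, and the two aryl groups end up on neighbouring ring carbons. The step drawn here, read from left to right, is a 1,3-dipolar cycloaddition of a nitrile sulfide to an alkyne.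

Keep in mind how the numbers were made: the saddle point and the minima on both sides were optimised at B3LYP-D3(BJ)/def2-SVP, and each other level below is a single point on those geometries. Open questions: how high is the barrier at the geometry's own level, how large is the shift at each other level, and what reaction energy goes with each? Energies are given in electronic energy at B3LYP-D3(BJ)/def2-SVP in the gas phase and a barrier is counted from the separated molecules, unless something else is named.

Starting from the geometry's own level, the calculation finds a barrier of 4.0 kcal/mol at B3LYP-D3(BJ)/def2-SVP in the gas phase, in electronic energy, above the separated molecules. Beside it goes a -77.7 kcal/mol reaction energy at B3LYP-D3(BJ)/def2-SVP in the gas phase, in electronic energy, between the separate, relaxed molecules of the two sides.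

What does B3LYP/6-31G(d) make of these structures? On the same geometries, the step has a barrier of 20.1 kcal/mol at B3LYP/6-31G(d)//B3LYP-D3(BJ)/def2-SVP in the gas phase, in electronic energy, above the separated molecules. Set against B3LYP-D3(BJ)/def2-SVP, B3LYP/6-31G(d)//B3LYP-D3(BJ)/def2-SVP raises the barrier, counted from the separated molecules, by 16.1 kcal/mol; both barriers are in electronic energy in the gas phase. For the two sides of the reaction, the entry is a -67.7 kcal/mol reaction energy at B3LYP/6-31G(d)//B3LYP-D3(BJ)/def2-SVP in the gas phase, in electronic energy, between the separate, relaxed molecules of the two sides.

Next name: what about M06-2X/6-311+G(d,p), with a different functional and a different basis set? Here the step has a barrier of 8.6 kcal/mol at M06-2X/6-311+G(d,p)//B3LYP-D3(BJ)/def2-SVP in the gas phase, in electronic energy, above the separated molecules. Set against B3LYP-D3(BJ)/def2-SVP, M06-2X/6-311+G(d,p)//B3LYP-D3(BJ)/def2-SVP raises the barrier, counted from the separated molecules, by 4.6 kcal/mol; both barriers are in electronic energy in the gas phase. Its entry for the two sides is a -77.3 kcal/mol reaction energy at M06-2X/6-311+G(d,p)//B3LYP-D3(BJ)/def2-SVP in the gas phase, in electronic energy, between the separate, relaxed molecules of the two sides.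

One name remains, ωB97M-V/def2-TZVP, and the same questions go to it. The step now has a barrier of 8.4 kcal/mol at ωB97M-V/def2-TZVP//B3LYP-D3(BJ)/def2-SVP in the gas phase, in electronic energy, above the separated molecules. For the two sides, the entry is a -85.4 kcal/mol reaction energy at ωB97M-V/def2-TZVP//B3LYP-D3(BJ)/def2-SVP in the gas phase, in electronic energy, between the separate, relaxed molecules of the two sides. Set against B3LYP-D3(BJ)/def2-SVP, ωB97M-V/def2-TZVP//B3LYP-D3(BJ)/def2-SVP raises the barrier, counted from the separated molecules, by 4.4 kcal/mol; both barriers are in electronic energy in the gas phase.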